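`[BH3-:5][NH3+:1].c1coc([CH:6]=[O:7])n1>>[BH2:5][NH2:1].c1coc([CH2:6][OH:7])n1`

`[BH3-:5][NH3+:1].Fc1cccc([CH:6]=[O:7])c1>>[BH2:5][NH2:1].Fc1cccc([CH2:6][OH:7])c1`

The two reactions drawn here belong to one class: read from left to right, each is a transfer of two hydrogens from an amine borane to a carbonyl group.

In the oxazol-2-yl member and the 3-fluorophenyl member alike, the source of hydrogen is the same molecule: an amine borane in which B5 and N1 are joined and each carries three hydrogens, with a formal negative charge on boron and a formal positive charge on nitrogen. The partner in each is an aldehyde, whose carbonyl group is C6 doubly bonded to O7, with one hydrogen on C6. The same four drawn bonds change in each member. On the nitrogen side, H1-N1 breaks and H1-O7 forms. On the boron side, B5-H5 breaks and H5-C6 forms. C6-O7 drops to a single bond. The one group that differs stands directly on C6, an atom that gains a bond. In the oxazol-2-yl member it is a five-membered ring, attached through the ring carbon between the ring oxygen and the ring nitrogen. In the 3-fluorophenyl member it is a benzene ring, with one ring carbon between the carbon bearing C6 and the carbon bearing fluorine. The products are a neutral aminoborane, the same in each member, with two hydrogens on B5 and two on N1, and a primary alcohol, in which C6 bears two hydrogens and O7 carries the former H1.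

The zero of both barriers is the separated molecules; gaps of 1.0 kcal/mol or less are left uncalled; the kind of energy and the medium stay the same throughout: electronic energy, in the gas phase; no structure is optimised anew for either level: the geometries are those of B3LYP-D3(BJ)/def2-SVP.

At M06-2X/def2-TZVP, the oxazol-2-yl member has a barrier of 2.1 kcal/mol and the 3-fluorophenyl member one of 3.9 kcal/mol: the oxazol-2-yl member has the lower one, by 1.8 kcal/mol.

The oxazol-2-yl member's barrier stands at 4.4 kcal/mol and the 3-fluorophenyl member's at 6.1 kcal/mol at ωB97M-V/def2-TZVP: the two lie 1.7 kcal/mol apart, and the oxazol-2-yl member has the lower barrier.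

The oxazol-2-yl member's barrier moves by +2.3 kcal/mol from M06-2X/def2-TZVP to ωB97M-V/def2-TZVP, the 3-fluorophenyl member's by +2.2 kcal/mol: the gap (the 3-fluorophenyl member's barrier less the oxazol-2-yl member's) goes from +1.8 kcal/mol to +1.7 kcal/mol and so moves by 0.1 kcal/mol.

Over 85 counted pairs, made of 88 reactions of this class, a single barrier moves by a median of 1.9 kcal/mol, the gap of a pair by a median of 0.2 kcal/mol, signs left aside; eight of ten gaps keep within 0.3 kcal/mol; among the 49 pairs with a called gap at M06-2X/def2-TZVP the order is the same at ωB97M-V/def2-TZVP for 48, the other way round for none and too close to call for 1; this pair is one of those counted.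

When a further pair of the class is taken up, what the gap is at M06-2X/def2-TZVP serves as the estimate at ωB97M-V/def2-TZVP, and 0.3 kcal/mol is what eight of ten keep within; a single barrier is another matter: its median move, 1.9 kcal/mol, is at least twice the gap's, 0.2 kcal/mol; the 0.3 kcal/mol comes from the spread of the gaps' moves and holds nothing of the error of either level.

For this pair the gap's move is 0.1 kcal/mol: within the 0.3 kcal/mol of eight in ten; and the order stands: the lower barrier is the oxazol-2-yl member's at M06-2X/def2-TZVP and at ωB97M-V/def2-TZVP.

How often such an estimate holds was counted on some computed cases of the class; for further cases it may hold less often.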